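`Cl[B:9](Cl)[CH2:8]/[CH:6]=[CH:3]/c1ccco1>>Cl[B:9](Cl)[C@@H:3](c1ccco1)[CH:6]=[CH2:8]`

`C[Si](C)(C)/[CH:3]=[CH:6]/[CH2:8][B:9](Cl)Cl>>C[Si](C)(C)[C@H:3]([CH:6]=[CH2:8])[B:9](Cl)Cl`

As drawn, from left to right, either reaction is a 1,3-borotropic shift of an allylboron compound.

Same in both: a chain of three carbons, C8, C6 and C3, with boron B9 on the methylene end C8 and two chlorines on B9. In each reactant, C6 and C3 share the double bond. For both reactions, B9-C3 forms and B9-C8 breaks in the same step. C6-C3 drops to a single bond, and C8-C6 rises to a double bond. The two chlorines stay on B9.

What differs is one group, and it sits directly on C3, the atom that receives the new bond to B9. In the 2-furyl member, that group is a furan ring joined to C3 through a ring carbon. The ring has five atoms, four carbons and one oxygen, and its point of attachment is next to the oxygen. In the trimethylsilyl member, a silicon atom bearing three methyl groups is bonded directly to C3.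

In each product, C3 carries B9, one hydrogen, the varied group and C6. C6 and C8 now form a vinyl group, with C8 as its terminal methylene. C3 is drawn as a stereocentre in both products.

The zero of both barriers is the reactant at its lowest located minimum; every barrier below is an electronic energy at B3LYP-D3(BJ)/def2-SVP; a gap is called only where it is larger than 1.0 kcal/mol; the geometries come from the gas phase for both media.

In the gas phase the calculation gives 27.8 kcal/mol for the 2-furyl member and 21.2 kcal/mol for the trimethylsilyl member; the gap is 6.6 kcal/mol, and the lower barrier is the trimethylsilyl member's.

The 2-furyl member comes to a barrier of 25.2 kcal/mol in a conductor-like polarizable continuum model of acetonitrile, the trimethylsilyl member to one of 18.4 kcal/mol; the trimethylsilyl member's is the lower by 6.8 kcal/mol.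

The change from the gas phase to the conductor-like model of acetonitrile moves the 2-furyl member's barrier by -2.6 kcal/mol and the trimethylsilyl member's by -2.8 kcal/mol: the gap (the trimethylsilyl member's barrier less the 2-furyl member's) goes from -6.6 kcal/mol to -6.8 kcal/mol and so moves by 0.2 kcal/mol.

Among 90 counted pairs that 91 reactions of the class form, the same change of medium moves a barrier by 0.5 kcal/mol in the median and a pair's gap by 0.2 kcal/mol, sizes without sign; eight of ten gaps move by 0.4 kcal/mol or less; where the gap is called in the gas phase, in 56 pairs, the order holds in the conductor-like model of acetonitrile in 54, turns in none and is too close to call in 2; this pair is among those counted.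

If a further pair of this class is in question, carry the gap over from the gas phase to the conductor-like model of acetonitrile unchanged and allow 0.4 kcal/mol, which covers eight cases of ten; the barriers themselves move at least twice as far: 0.5 kcal/mol in the median against 0.2 kcal/mol; none of these numbers says how accurate the continuum model is.

Worked on this pair: a move of 0.2 kcal/mol, within the allowance of 0.4 kcal/mol; and the order stands: the lower barrier is the trimethylsilyl member's in the gas phase and in the conductor-like model of acetonitrile.

How often such an estimate holds was counted on some computed cases of the class; for further cases it may hold less often.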